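`C[N+:7](=[CH2:6])[N-:8]C(=O)C(F)(F)F.CO/[CH:3]=[CH:5]/C>>CO[C@H:3]1[CH2:6][N:7](C)[N:8](C(=O)C(F)(F)F)[C@@H:5]1C`

`C[N+:7](=[CH2:6])[N-:8]C(=O)C(F)(F)F.C/[CH:5]=[CH:3]/CO>>C[N:7]1[CH2:6][C@H:3](CO)[C@@H:5](C)[N:8]1C(=O)C(F)(F)F`

As drawn, from left to right, either reaction is a 1,3-dipolar cycloaddition of an azomethine imine to an alkene.

The one change between the methoxy member and the hydroxymethyl member is the group on C3 of the alkene. In the methoxy member, C3 is bonded directly to an oxygen, and that oxygen carries a methyl group. In the hydroxymethyl member, C3 is bonded to a carbon, and that carbon carries the oxygen, which ends in a hydrogen. C3 gains a bond in the reaction, so the changed group stands directly on a reacting atom. The other alkene carbon, C5, carries a methyl group in both members.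

The partner of the alkene is the same molecule in both members. Its methylene carbon, C6, is double-bonded to a positively charged nitrogen, N7, which carries a methyl group. N7 is also bonded to a negatively charged nitrogen, N8, which carries a trifluoroacetyl group.

Two bonds form: C6-C3 and N8-C5. No bond breaks outright. C6-N7 drops to a single bond, and C3-C5 drops to a single bond. The drawn products carry no formal charges.

Each product is a saturated five-membered ring with two neighbouring nitrogens. Round that ring the atoms run C3, C6, N7, N8, C5 and back to C3. The substituents stay on the atoms that carried them.

No lower barrier is named where the two lie within 1.0 kcal/mol; both members' barriers are counted from the separated molecules; one set of geometries, from B3LYP-D3(BJ)/def2-SVP, serves both kinds of energy, and the harmonic frequencies come from there too; the level and the medium stay the same throughout: B3LYP-D3(BJ)/def2-SVP, in the gas phase; for the free energies every molecule counts as an ideal gas at 1 atm and 298.15 K; the free energy, unlike the electronic energy, counts that two separate molecules give up free motion to reach one saddle point. Each member's transition state is the endo one; the exo paths are not compared here. Endo and exo go by the alkene's methyl group here, and not by the group that is varied.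

In electronic energy the calculation gives 9.9 kcal/mol for the methoxy member and 5.7 kcal/mol for the hydroxymethyl member: the hydroxymethyl member has the lower barrier, by 4.2 kcal/mol.

For the methoxy member the barrier in free energy is 24.9 kcal/mol, for the hydroxymethyl member it is 21.0 kcal/mol: the hydroxymethyl member has the lower barrier, by 3.9 kcal/mol.

From electronic energy to free energy the methoxy member's barrier moves by +15.0 kcal/mol and the hydroxymethyl member's by +15.3 kcal/mol; with its sign, as the hydroxymethyl member's barrier less the methoxy member's, the gap reads -4.2 kcal/mol and then -3.9 kcal/mol: a move of 0.3 kcal/mol.

With 94 pairs of 113 reactions of this class counted, the median size of a barrier's move is 15.2 kcal/mol, that of a gap's move 0.5 kcal/mol; 1.0 kcal/mol or less is the move of eight gaps in ten; of the 63 pairs whose gap is called in electronic energy, the order in free energy is the same in 57, the reverse in none and too close to call in 6; this pair is among those counted.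

For a further pair of this class, the estimate of the gap in free energy is the gap in electronic energy, to within 1.0 kcal/mol in eight cases of ten; a single barrier is another matter: its median move, 15.2 kcal/mol, is at least twice the gap's, 0.5 kcal/mol; these numbers leave aside how near the harmonic treatment comes to the truth.

This pair's gap moves by 0.3 kcal/mol, within the allowance of 1.0 kcal/mol; and the order stands: the lower barrier is the hydroxymethyl member's in electronic energy and in free energy.

How often such an estimate holds was counted on some computed cases of the class; for further cases it may hold less often.

Outside that comparison, on the same geometries, the more reliable ωB97M-V/def2-TZVP gives electronic barriers of 17.3 kcal/mol for the methoxy member and 12.2 kcal/mol for the hydroxymethyl member.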